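Groups at the reacting atoms, straight off the labelled step `O=[C:4]1[CH:1]=[C:5](c2ccccc2)[C@H:6]1c1ccncc1>>O=[C:4]=[CH:1]/[C:5](c1ccccc1)=[CH:6]\c1ccncc1`: C4 carries the carbonyl oxygen, C5 carries a phenyl group, C6 carries a pyridine ring bound through the carbon opposite its nitrogen, and C1 and C6 each carry one hydrogen.

As drawn, from left to right, this step is an electrocyclic ring opening of a cyclobutenone to a vinylketene.

The left side is a ketone whose carbonyl carbon belongs to a four-membered all-carbon ring, with one double bond in that ring. The right side is an open chain: a ketene unit at one end, oxygen, carbon and carbon joined by two adjacent double bonds, and an alkene attached to it, with the phenyl and pyridine rings as substituents on that alkene. Both sides hold the same atoms, one molecule on each.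

C4-C6 is the one bond that breaks, and that opens the four-membered ring. No bond forms between atoms that were apart on the left side. C4-C1 rises to a double bond, which completes the ketene at C4. C5-C6 rises to a double bond, and C1-C5 drops to a single bond, now the link between the ketene and the alkene. C6 is the stereocentre of the left side, drawn with a defined configuration. The right side has no stereocentre and has a defined double bond in its place: C1 and the pyridine ring stand cis across C5-C6.

In this class one molecule becomes another; everything here is at B3LYP-D3(BJ)/def2-SVP in the gas phase, the geometries and harmonic frequencies too; for both reaction energies the reactant side's energy is taken off the product side's: a difference between the minima at the two ends of the path. This step's reaction energy is 0.3 kcal/mol in electronic energy and -0.6 kcal/mol with zero-point energy: a correction of -0.9 kcal/mol. With the count of molecules unchanged no vibration is won from free motion or lost to it; each vibration holds zero-point energy even at absolute zero, and the correction comes from how stiff the vibrations are on either side. Taking every class together, over 550 computed steps in which one molecule becomes another, none larger than 23 non-hydrogen atoms, the median of the corrections is +0.3 kcal/mol and four in five fall between -1.0 kcal/mol and +2.1 kcal/mol; without a class to go by, the estimate is the electronic reaction energy itself, give or take 1.8 kcal/mol. In this class by itself 127 steps are counted: a median correction of -0.9 kcal/mol, with four in five from -1.3 kcal/mol to -0.5 kcal/mol; this step's own correction lies inside that range. On a further step of the class the estimate of the reaction energy with zero-point energy is its electronic reaction energy less 0.9 kcal/mol, give or take 0.4 kcal/mol (how far that range reaches from its median); what the margin covers is the correction's spread, not the error of a reaction energy. On this step the coarser rule adds nothing: 0.3 kcal/mol against -0.6 kcal/mol computed, 0.9 kcal/mol apart, inside the coarser rule's margin of 1.8 kcal/mol. The class's rule on this step: 0.3 kcal/mol less 0.9 kcal/mol gives -0.6 kcal/mol, which is the computed value to the tenth; on this step the class's rule is the closer of the two.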